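Two bonds are drawn as changing in `C[C:3]#[N+:5][CH-:8][C:10](C1CC1)=[C:6](C)[CH3:4]>>C/[CH:3]=[N:5]/[CH:8]=[C:10](/C1CC1)[C:6](C)=[CH2:4]`: H4-C3 forms and H4-C4 breaks. The step drawn here, read from left to right, is a [1,6] shift of hydrogen from a methyl group, cis to the dipole on the far carbon of the vinyl group, to the nitrile carbon of a C-vinyl nitrile ylide, giving a 2-azatriene.

Follow the atoms along the chain with me. C4 is a methyl carbon on C6, and C6 carries a second methyl group and is double-bonded to C10. C10 bears the cyclopropyl ring and is joined to C8, the carbanion carbon. C8 is joined to N5, the positive nitrogen, and N5 is triple-bonded to C3, which carries the remaining methyl group. What else changes in the drawing? C4-C6 rises to a double bond, C10-C8 rises to a double bond, C3-N5 drops to a double bond, and C6-C10 drops to a single bond. The product has no formal charges, so the charges of the ylide are gone.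

How high is the saddle point on this path? And how does that height depend on the kind of energy you quote? You have one saddle point and several correct numbers for it, so let us take them in turn.

To fix our terms, energies are given in electronic energy at ωB97M-V/def2-TZVP//B3LYP-D3(BJ)/def2-SVP in the gas phase and a barrier is counted from the reactant at its lowest located minimum, unless something else is named. Start with the bare electronic energy: the hydrogen shift meets a barrier that comes to 14.9 kcal/mol in electronic energy above the reactant at its lowest located minimum at ωB97M-V/def2-TZVP//B3LYP-D3(BJ)/def2-SVP in the gas phase.

What happens when the vibrations enter? With zero-point energy included, the step has a barrier that comes to 12.8 kcal/mol in electronic energy with zero-point energy above the reactant at its lowest located minimum at ωB97M-V/def2-TZVP//B3LYP-D3(BJ)/def2-SVP in the gas phase. Put the same question to the geometry level, and the barrier, counted from the reactant at its lowest located minimum, falls by 2.1 kcal/mol when electronic energy with zero-point energy takes the place of electronic energy at B3LYP-D3(BJ)/def2-SVP in the gas phase.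

And enthalpy? Here the step stands at a barrier that comes to 12.0 kcal/mol in enthalpy above the reactant at its lowest located minimum at ωB97M-V/def2-TZVP//B3LYP-D3(BJ)/def2-SVP in the gas phase. On the geometry level, the barrier, counted from the reactant at its lowest located minimum, falls by 2.9 kcal/mol when enthalpy takes the place of electronic energy at B3LYP-D3(BJ)/def2-SVP in the gas phase.

Now take free energy, with each mode kept harmonic: here you read a barrier that comes to 14.0 kcal/mol in free energy (harmonic, 1 atm) above the reactant at its lowest located minimum at ωB97M-V/def2-TZVP//B3LYP-D3(BJ)/def2-SVP in the gas phase. On the geometry level, the barrier, counted from the reactant at its lowest located minimum, moves by 0.9 kcal/mol when free energy (harmonic, 1 atm) takes the place of electronic energy at B3LYP-D3(BJ)/def2-SVP in the gas phase: the two values count as about the same. What about the standard state? Go over to the other one and you have a barrier that comes to 14.0 kcal/mol in free energy (harmonic, 1 M) above the reactant at its lowest located minimum at ωB97M-V/def2-TZVP//B3LYP-D3(BJ)/def2-SVP in the gas phase.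

One more choice concerns the soft vibrations. In the treatment of low modes after Grimme, each vibration's entropy lies between that of a harmonic oscillator and that of a free rotor, the softer the vibration the closer to the rotor, while zero-point energy and enthalpy stay harmonic. Apply that treatment and the step shows a barrier that comes to 13.8 kcal/mol in free energy (low modes after Grimme, 1 atm) above the reactant at its lowest located minimum at ωB97M-V/def2-TZVP//B3LYP-D3(BJ)/def2-SVP in the gas phase. Go over to the other standard state once more and you arrive at a barrier that comes to 13.8 kcal/mol in free energy (low modes after Grimme, 1 M) above the reactant at its lowest located minimum at ωB97M-V/def2-TZVP//B3LYP-D3(BJ)/def2-SVP in the gas phase.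

Where does the step lead? It ends at the product `C=C(C)/C(=C\N=C\C)C1CC1`. The step has a reaction energy of -26.2 kcal/mol in electronic energy between the minima at the two ends of the path at ωB97M-V/def2-TZVP//B3LYP-D3(BJ)/def2-SVP in the gas phase. The path shows a reaction energy of -20.2 kcal/mol in electronic energy between the minima at the two ends of the path at B3LYP-D3(BJ)/def2-SVP in the gas phase.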